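`Fc1ccc([N:3]=[N+:2]=[N-:1])cc1.c1ccc(C[C:9]#[CH:6])nc1`

Two bonds have to be made, N3-C9 and N1-C6, and none has to be broken as drawn. I write the step out: `Fc1ccc([N:3]=[N+:2]=[N-:1])cc1.c1ccc(C[C:9]#[CH:6])nc1>>Fc1ccc(-[n:3]2[n:2][n:1][cH:6][c:9]2Cc2ccccn2)cc1`. As drawn, from left to right, this step is a 1,3-dipolar cycloaddition of an azide to an alkyne.

I take the partners one at a time. In `Fc1ccc([N:3]=[N+:2]=[N-:1])cc1` the chain of three nitrogens runs N3, N2, N1. N3 carries the fluorinated ring, and the fluorine stands para to it. N1 is the terminal nitrogen and carries the formal negative charge. N2 carries the formal positive charge. N2-N1 is drawn as a double bond.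

In `c1ccc(C[C:9]#[CH:6])nc1` C6 is the terminal alkyne carbon and holds a hydrogen. C9 is the inner alkyne carbon. A methylene links C9 to the pyridine ring, at the carbon next to the ring nitrogen. C9-C6 is drawn as a triple bond.

Now I pair the atoms off. N3 goes to C9. N1 goes to C6. N2 gets no new partner and stays between N3 and N1. In `Fc1ccc(-[n:3]2[n:2][n:1][cH:6][c:9]2Cc2ccccn2)cc1` the fluorinated ring stands on N3, the methylene and its pyridine stand on C9, and C6 keeps its hydrogen. The product holds a new five-membered ring. I count its atoms: three nitrogens and two carbons.

That settles the drawing. I need numbers now, and I fix the terms for them. For the calculation, the level is B3LYP-D3(BJ)/def2-SVP in the gas phase, the energies are given in electronic energy and a barrier is counted from the complex of the two partners, unless something else is named. Also, charges are IAO charges and bond orders are Wiberg bond orders in the IAO basis.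

How high is the top of the path? The climb comes out as a 20.9 kcal/mol barrier above the complex of the two partners, in electronic energy at B3LYP-D3(BJ)/def2-SVP in the gas phase. Right beside it stands a 25.3 kcal/mol barrier above the complex of the two partners, in electronic energy at ωB97M-V/def2-TZVP//B3LYP-D3(BJ)/def2-SVP in the gas phase.

Where on the path is that top? The transition state lies at 29% of the stretch of the path in which the bonds change.

How far have the two forming bonds come at that point? The two forming bonds have made 23% of their change in bond order at the transition state, on average: by that measure (under 40% early, over 60% late) it is early; where it lies on the way, in per cent of the stretch, is another measure.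

Along the path the bonds change in one stage.

I go on along the path and keep my eyes on N3-C9 and N1-C6. 48% into the stretch of the path in which the bonds change, the electronic energy at B3LYP-D3(BJ)/def2-SVP in the gas phase stands at 13.8 kcal/mol above the complex of the two partners; N3-C9 is 2.12 Å long (bond order 0.47), N1-C6 is 1.79 Å long (0.70).

I stay with the same two bonds, N3-C9 and N1-C6. 97% into that stretch the energy stands at -47.2 kcal/mol; N3-C9 is 1.50 Å long (bond order 1.12), N1-C6 is 1.38 Å long (1.28).

At 97% of that stretch the path is not yet at its end: the energy there lies 14.7 kcal/mol above the minimum at the product end of the path. The step as a whole has a reaction energy that comes to -61.9 kcal/mol between the minima at the two ends of the path, in electronic energy at B3LYP-D3(BJ)/def2-SVP in the gas phase.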